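What barrier does this step have, and what margin do I keep on a further step of its kind?

Read the groups at the reacting atoms straight off the drawing: `[O:5]=[CH:7][NH2:6].C=[CH:2][CH:9](C)[OH:10]>>C[CH:9]=[O:10].C=[CH:2][CH:7]([OH:5])[NH2:6]`. In this step, as in every member of its class, a carbon-carbon bond forms, a hydrogen-oxygen bond forms, a carbon-carbon bond breaks, a hydrogen-oxygen bond breaks, a carbon-oxygen single bond becomes a double bond and a carbon-oxygen double bond becomes a single bond; the members are steps that start from two molecules, all from a public data set and recomputed here. The class takes in which changing bonds share an atom and leaves out all else in a structure; in size the members go up to 10 non-hydrogen atoms.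

On the left stands formamide, whose C7 bears the double-bonded oxygen O5, the amino nitrogen N6 and one hydrogen. Beside it stands an allylic alcohol. Its C9 carries a methyl group, one hydrogen, the hydroxyl oxygen O10 with its hydrogen H10, and a vinyl group attached through C2. This C2 bears one hydrogen and a methylene end.

Now the changes between the two molecules. C2-C9 breaks and C7-C2 forms, and the vinyl group ends up on C7. H10-O10 breaks and O5-H10 forms, and H10 ends up on O5. C9-O10 rises to a double bond, and C7-O5 drops to a single bond. At the saddle point, C7, C2, C9, O10, H10 and O5 form a ring of six atoms, and N6 lies outside it.

Two molecules come out. One is acetaldehyde, with C9 now bearing the methyl group, one hydrogen and O10. The other is an amino alcohol, with C7 now bearing the vinyl group, the hydroxyl group, the amino group and one hydrogen.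

Both barriers count from the separated molecules, at B3LYP-D3(BJ)/def2-SVP, with geometries and harmonic frequencies of that level, as ideal gases at 298.15 K and 1 atm each; in this class two molecules meet at the saddle point. To reach a free energy of activation the electronic barrier is corrected for zero-point energy, for thermal enthalpy and, through minus the temperature times its change, for entropy. In electronic energy the barrier is 55.0 kcal/mol, in free energy 65.0 kcal/mol: this step's correction comes to +10.0 kcal/mol. At the saddle point the two partners travel and tumble as one body; the free motion that is lost shows in the entropy term, +13.1 kcal/mol by itself. Counted over 109 of the class's steps, the correction has a median of +10.8 kcal/mol; the middle four fifths reach from +9.4 kcal/mol to +12.7 kcal/mol; the step told here lies inside that range. To estimate a further step of this class, add 10.8 kcal/mol to its electronic barrier and expect to be within 1.9 kcal/mol, as for at least four in five counted steps. Applied here the rule yields 65.8 kcal/mol, the calculation 65.0 kcal/mol; that leaves 0.8 kcal/mol, which is inside the margin. B3LYP-D3(BJ)/def2-SVP puts this step's electronic barrier too low: on the same geometries ωB97M-V/def2-TZVP gives 63.3 kcal/mol.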